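`FC(F)(F)O/[CH:2]=[CH:1]/[CH2:5][B:9]1OCCO1`

B9-C2 has to be made and B9-C5 has to be broken, and the reaction that asks for this is `FC(F)(F)O/[CH:2]=[CH:1]/[CH2:5][B:9]1OCCO1>>FC(F)(F)O[C@H:2]([CH:1]=[CH2:5])[B:9]1OCCO1`. As drawn, from left to right, this step is a 1,3-borotropic shift of an allylboron compound. One molecule stands on the left and one on the right, with the same atoms on both sides, so nothing enters and nothing leaves.

Read the left side along its chain. C2 is an alkene carbon that carries one hydrogen and the oxygen of a trifluoromethoxy group. C1 is the other alkene carbon, with one hydrogen of its own. C5 is a methylene carbon joined to C1 and to B9. The double bond is drawn trans, with the trifluoromethoxy group on C2 and the methylene C5 on C1 across from each other. B9 carries three bonds, one to C5 and two to oxygen atoms. Those two oxygens belong to a ring. That ring has five members: two oxygens, two carbons and the boron between the oxygens.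

Now the right side. B9 has left C5 and stands on C2, and its two ring oxygens stay with it. C2 carries four different groups: a hydrogen, the trifluoromethoxy oxygen, B9 and C1. It is drawn as a stereocentre of one definite configuration. C1 and C5 make up a vinyl group, with C5 as its methylene end.

Here is the account of the bonds. B9-C2 is the new bond. B9-C5 breaks. C5-C1 rises to a double bond. C1-C2 drops to a single bond. That makes one bond formed, one broken and two changed in order, all in the same step. No hydrogen changes its carbon: C2 and C1 keep one each, and C5 keeps two.

The groups at the reacting atoms differ from end to end of the chain. C2, where boron arrives, bears the trifluoromethoxy oxygen, and the three fluorines sit on the carbon bonded to that oxygen. C1, in the middle, bears a hydrogen. C5, which boron leaves, bears two hydrogens.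

Energies are electronic, at B3LYP-D3(BJ)/def2-SVP in the gas phase, counted from the minimum at the reactant end of the path; how far a bond has come means the share made of its change in Wiberg bond order between the path's two ends. 44.7 kcal/mol up to the saddle point, +3.8 kcal/mol from end to end of the path. The saddle point has B9-C2 at 1.83 Å (bond order 0.51) and B9-C5 at 1.90 Å (bond order 0.46). On the mean the two forming and breaking bonds have come 54% of their way at the saddle point; the 135 steps of its class computed alike show a median of 54%, eight of ten between 49% and 59%: this step lies inside that span. Halved at the median of their reaction energies, +4.5 kcal/mol, these steps show a median of 52% at the saddle points of the less uphill half and of 54% in the other half: 2 points apart, the less uphill half the less far along, but step by step the tie is weak (a correlation of +0.49 between reaction energy and progress; under +0.50): in this class the two halves do not part clearly; this step is of the less uphill half. Taken class by class, 154 classes computed alike: the classes' saddle points lie at a median of 26% in the third with the most downhill median reaction energies (-108.0 kcal/mol to -35.0 kcal/mol), 39% in the middle third, 51% in the third at the uphill end (-10.0 kcal/mol to +38.3 kcal/mol); this step's class, at +4.5 kcal/mol, belongs to the last third; for related steps textbooks know this direction, the more downhill the earlier the saddle point, as the Hammond postulate. Within 5 points of the median of this step's class: there lie eight of ten or more of its steps, and so much a next step of the class has to allow for.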